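The forecaster had the two structures and the list of bonds that change in front of it, and it had no computed number: no energy, no distance, no bond order. The reaction as drawn is `C[C:7](O)=[O:1].C=[N:8][CH:3](C)C>>C=[N:8][C:7](C)(O)[O:1][CH:3](C)C`. Partner A is `C[C:7](=[O:1])O`, which bears O1 and C7, and partner B is `C=[N:8][CH:3](C)C`, which bears C3 and N8. In partner A, C7 carries a methyl group, a hydroxyl group and the doubly bound O1. In partner B, N8 is doubly bound to a methylene end and singly bound to C3, which bears two methyl groups. N8-C7 and C3-O1 form, C3-N8 breaks, and C7-O1 drops to a single bond. C7, O1, C3 and N8 make up the ring of four atoms at the transition state.

The forecaster judged a four-centre exchange of this kind to be poorly set up electronically. The forecaster reasoned, mistakenly, that O1 would have to attack the back side of C3 while N8 left; in a ring of four atoms O1 can attack only from the front, on the side where N8 leaves. Orbital overlap in so small a ring should be weak, in the forecaster's view. C3 was thought to be a poor centre for nucleophilic displacement. The forecaster judged N8 to be only a modest nucleophile toward C7. The hydroxyl group on C7 should deactivate that carbon, the forecaster argued. The new tetrahedral centre would give up the stabilisation of the carbonyl group, so the forecaster expected an uphill step and a late, product-like transition state. Partial charges on oxygen and nitrogen should help to polarise the ring. The forecaster concluded that the barrier would sit somewhat below the upper range of simple four-centre rearrangements. C3-N8 should be stretched well beyond a normal single bond. C3-O1 should be partly formed and slightly longer than the breaking bond.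

The calculation can now be set against this reasoning. Unless something else is named, an energy here is an electronic energy at B3LYP-D3(BJ)/def2-SVP in the gas phase, and a barrier is counted from the separated molecules. For the climb from the two molecules, the calculation gives a 68.1 kcal/mol barrier in electronic energy above the separated molecules at B3LYP-D3(BJ)/def2-SVP in the gas phase. The blind forecast of 48.0 kcal/mol for the barrier in electronic energy above the separated molecules at B3LYP-D3(BJ)/def2-SVP in the gas phase lies 20.1 kcal/mol under the calculated value.

What does each partner pay for this climb? The electronic distortion energy of partner A at B3LYP-D3(BJ)/def2-SVP in the gas phase, 37.8 kcal/mol, is smaller than that of partner B, 77.5 kcal/mol. Against these costs stands an electronic interaction energy of -47.2 kcal/mol between the two distorted partners at the transition state at B3LYP-D3(BJ)/def2-SVP in the gas phase.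

Turning to the geometry, the breaking bond shows a C3-N8 distance of 1.46 Å at the reactant end of the path and a C3-N8 distance of 2.16 Å at the transition state. The forecast of 1.95 Å for C3-N8 is 0.21 Å shorter than the calculated value. For the forming bond to oxygen, the optimised structures have a C3-O1 distance of 1.44 Å at the product end of the path and a C3-O1 distance of 2.21 Å at the transition state. The forecast of 2.05 Å for C3-O1 is 0.16 Å shorter than the calculated value.

How far has each bond come? By bond order is meant the Wiberg bond order in the IAO basis, by charge the IAO charge. The computed structure has N8-C7 with a bond order of 0.83 at the transition state, C3-O1 with a bond order of 0.31 and C3-N8 with a bond order of 0.37, and the former carbonyl bond appears as C7-O1 with a bond order of 1.16. Along the path C3-O1 lags behind N8-C7, and along the path N8-C7 changes before C3-N8. N8-C7 has covered 87% of the way to its product bond order at the transition state; C3-N8 has covered 63% of the way to its product bond order. C3-O1 has covered 34% of the way to its product bond order. The three forming and breaking bonds have made 61% of their change in bond order on average. The blind forecast that the transition state would be late holds: the transition state is late.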